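Question: which bonds change in `C[N+:7](C)([O-:6])[CH2:4][CH2:9]C=O>>C[N:7](C)[OH:6].O=C[CH:9]=[CH2:4]`, and how many molecules stand on each side?

The step drawn here, read from left to right, is a Cope elimination.

The reactant `C[N+:7](C)([O-:6])[CH2:4][CH2:9]C=O` is a tertiary amine oxide that also carries an aldehyde group. N7 bears a formal positive charge, and O6, bonded to it, bears a formal negative charge. C4 is a methylene carbon bonded to N7, and its neighbour C9 bears the hydrogen H9 and the aldehyde group. One molecule thus stands on the reactant side. The product side has two molecules: the hydroxylamine `C[N:7](C)[OH:6]`, which holds N7 and O6, and acrolein `[CH2:4]=[CH:9]C=O`, which holds C4 and C9. The new bond is H9-O6. H9-C9 breaks, and C4-N7 breaks. C9-C4, drawn single in the reactant, rises to a double bond. Both formal charges are gone on the product side, where N7 and O6 are neutral.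

Both reaction energies are taken between the separate, relaxed molecules of the two sides, the reactant side's energy being taken off the product side's; the class is one in which one molecule becomes two; everything here is at B3LYP-D3(BJ)/def2-SVP in the gas phase, the geometries and harmonic frequencies too; each species counts as an ideal gas at 1 atm, 298.15 K.

A correction of -16.1 kcal/mol leads from this step's reaction energy of 6.6 kcal/mol in electronic energy to -9.5 kcal/mol in free energy.

One molecule ends as two, so vibration has turned into free motion: the entropy term alone comes to -13.5 kcal/mol; beside the entropy term stands -2.6 kcal/mol of zero-point energy and thermal enthalpy.

Taking every class together, over 8,144 computed steps in which one molecule becomes two, none larger than 24 non-hydrogen atoms, the middle one of the corrections is -15.1 kcal/mol; four in five stay between -17.1 kcal/mol and -13.3 kcal/mol; so a step of no known class is estimated by its electronic reaction energy less 15.1 kcal/mol, with 2.0 kcal/mol as the margin. The margin is too narrow for some kinds of splitting, though, which take off about 18 kcal/mol.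

-17.1 kcal/mol is the median correction of 66 counted steps of this one class; four in five of them lie from -18.4 kcal/mol to -16.2 kcal/mol; this step's own correction lies over that range.

On a further step of the class the estimate of the reaction energy in free energy is its electronic reaction energy less 17.1 kcal/mol, give or take 1.3 kcal/mol, that range's farthest reach from its median; it is the correction's spread that the margin measures: how accurate the reaction energy is at this level is another matter.

For this step the coarser estimate is -8.5 kcal/mol, the computed value -9.5 kcal/mol: 1.0 kcal/mol away, inside the coarser rule's margin of 2.0 kcal/mol.

The class's rule yields 6.6 kcal/mol less 17.1 kcal/mol, that is -10.5 kcal/mol, and leaves 1.0 kcal/mol to the computed -9.5 kcal/mol: inside the class's margin of 1.3 kcal/mol; of the two rules neither lands nearer; since the class's margin is the longer side of the class's range, a step beyond the end nearer the median can still lie inside that margin.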